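I start with the two amides as drawn, `C[N:7]([C:1](=[O:8])C(F)(F)F)[Si:4](C)(C)C` and `COC[C:1](=[O:8])[N:7](C)[Si:4](C)(C)C`. N7 carries a methyl group and a trimethylsilyl group, whose silicon is Si4. C1 carries the carbonyl oxygen O8 and is bonded to N7. The third substituent on C1 is the one difference: a trifluoromethyl group in one member, a methoxymethyl group in the other.

Now the step itself. For the trifluoromethyl member it is `C[N:7]([C:1](C(F)(F)F)=[O:8])[Si:4](C)(C)C>>C/[N:7]=[C:1](\C(F)(F)F)[O:8][Si:4](C)(C)C`. Si4 moves from nitrogen to oxygen. Si4-O8 forms and Si4-N7 breaks. N7-C1 rises to a double bond, and C1-O8 drops to a single bond. The varied group sits directly on C1, an atom that keeps both its neighbours while its bonds to them change order. No bond to that group forms or breaks.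

What does the group do to the barrier? A forecaster looked at these same structures. The forecaster pictured N7, C1 and O8 as an anion-like unit at the transition state. It reasoned that anything stabilising negative charge on that unit should lower the barrier. The forecaster thought the trifluoromethyl group would do this by pulling density from C1. The methoxymethyl group was thought to offer no such help. The forecaster also expected the methoxymethyl reactant to be the more comfortable amide. The forecaster expected the trifluoromethyl member to have the lower barrier, and it guessed a size for the gap.

Energies are given in electronic energy at ωB97M-V/def2-TZVP//B3LYP-D3(BJ)/def2-SVP in the gas phase, unless something else is named, and a barrier is counted from the reactant at its lowest located minimum. The blind forecast that the trifluoromethyl member would have the lower barrier does not hold: the barrier in electronic energy above the reactant at its lowest located minimum at ωB97M-V/def2-TZVP//B3LYP-D3(BJ)/def2-SVP in the gas phase for the methoxymethyl member, 15.9 kcal/mol, is lower than that for the trifluoromethyl member, 18.9 kcal/mol. As to the size, the blind forecast of 3.0 kcal/mol for the gap by which the trifluoromethyl member would lie below the other, both barriers taken in electronic energy above the reactant at its lowest located minimum at ωB97M-V/def2-TZVP//B3LYP-D3(BJ)/def2-SVP in the gas phase, came out 6.0 kcal/mol too large. I write the change from one member to the other down plainly: the barrier in electronic energy above the reactant at its lowest located minimum at ωB97M-V/def2-TZVP//B3LYP-D3(BJ)/def2-SVP in the gas phase of the methoxymethyl member lies 3.0 kcal/mol below that of the trifluoromethyl member.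

Now I open each transition state. The group stands on C1, bonded to both N7 and O8. I ask about Si4-O8, then Si4-N7. By bond order is meant the Wiberg bond order in the IAO basis, by charge the IAO charge, at B3LYP-D3(BJ)/def2-SVP. Both bonds and two of the reacting atoms come in one comparison: the two members are about the same in the share of its change in bond order that Si4-O8 has made, the share of its change in bond order that Si4-N7 has made, the charge on Si4 and the charge on N7, all at the transition state. I leave those there.

O8 remains, the atom that receives silicon. The charge on O8 at the transition state of the methoxymethyl member, -0.54 e, is more negative than that at the transition state of the trifluoromethyl member, -0.51 e.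

Where does each saddle point sit on its path? The transition state is central in both members.

Where does each step end? The reaction energy in electronic energy between the separate, relaxed molecules of the two sides at ωB97M-V/def2-TZVP//B3LYP-D3(BJ)/def2-SVP in the gas phase for the trifluoromethyl member, 2.1 kcal/mol, and that for the methoxymethyl member, 2.4 kcal/mol, are about the same.

One more pair of barriers remains. The barrier in electronic energy above the reactant at its lowest located minimum at B3LYP-D3(BJ)/def2-SVP in the gas phase for the trifluoromethyl member, 20.8 kcal/mol, is higher than that for the methoxymethyl member, 17.9 kcal/mol.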